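`C[C@@H](c1ccc(Br)cc1)[CH:8]=[O+:9][BH-:5](C)C`

The forecaster's first thought on seeing the structures would be that everything stays inside one adduct, with O9 already bound to B5.

Here is the step as drawn: `C[C@@H](c1ccc(Br)cc1)[CH:8]=[O+:9][BH-:5](C)C>>C[C@@H](c1ccc(Br)cc1)[CH2:8][O:9][B:5](C)C`. As drawn, from left to right, this step is a hydride shift from boron to carbon in the Lewis adduct of a borane and a carbonyl compound.

Reading the drawing by hand: on the left, B5 carries two methyl groups, H5 and O9, and it has a formal negative charge. O9 has a formal positive charge and a drawn double bond to C8. C8 carries one hydrogen of its own and is joined to a stereocentre, the carbon that holds a methyl group and a bromophenyl ring. On the right, both formal charges are gone and boron has three neighbours. In the drawing, H5-C8 forms, B5-H5 breaks and C8-O9 drops to a single bond. The stereocentre and the ring are drawn the same on both sides.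

Now the forecast, from structures alone. The forecaster pictured H5 moving from B5 to C8 through a closed arrangement of B5, O9, C8 and H5. The forecaster reasoned that a weak boron-hydrogen bond in an anionic borate would be traded for a strong carbon-hydrogen bond. It reasoned that the separated charges would collapse into a neutral product. The forecaster thought the two methyl groups on boron would make the hydride easier to release. It reasoned that the branched carbon next to C8 would slightly stabilise the positive character there. The forecaster thought the remote bromine would nudge C8 toward being more electrophilic and lower the barrier slightly. The closed arrangement should still cost some energy, to the forecaster's mind the one thing working against the transfer. The forecaster judged that the driving force and the pre-organisation would keep the barrier in check. The forecaster expected the transition state to come early. B5-H5 would be only stretched at that point, and H5-C8 would still be a long contact. C8 would only be starting to pyramidalise.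

On to the calculation, and the shape of the path comes before any height. The path has a single stage, and the saddle point has a single imaginary frequency of 280i cm-1.

How high is the climb? Unless something else is named, an energy here is an electronic energy at ωB97M-V/def2-TZVP on geometries from B3LYP-D3(BJ)/def2-SVP in the gas phase, and a barrier is counted from the minimum at the reactant end of the path. The climb comes out as a 10.1 kcal/mol barrier in electronic energy above the minimum at the reactant end of the path at ωB97M-V/def2-TZVP//B3LYP-D3(BJ)/def2-SVP in the gas phase. The blind forecast of 12.0 kcal/mol for the barrier in electronic energy above the minimum at the reactant end of the path at ωB97M-V/def2-TZVP//B3LYP-D3(BJ)/def2-SVP in the gas phase lies 1.9 kcal/mol over the calculated value and counts as a hit.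

For the step as a whole, the energy change is a -49.0 kcal/mol reaction energy in electronic energy between the minima at the two ends of the path at ωB97M-V/def2-TZVP//B3LYP-D3(BJ)/def2-SVP in the gas phase.

The distances come next. The bond that breaks gives B5-H5 at 1.23 Å at the reactant end of the path and B5-H5 at 1.26 Å at the transition state. The forecast of 1.35 Å for B5-H5 is 0.09 Å longer than the calculated value and counts as a hit. The bond that forms gives H5-C8 at 1.10 Å at the product end of the path and H5-C8 at 1.93 Å at the transition state. The forecast of 1.45 Å for H5-C8 is 0.48 Å shorter than the calculated value.

What does the motion over the saddle point look like? H5-C8 makes up 97% of the stretching of the two forming and breaking bonds in the imaginary mode, and B5-H5 makes up 3% of the stretching of the two forming and breaking bonds in the imaginary mode.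

Bond orders and charges need a convention: by bond order is meant the Wiberg bond order in the IAO basis, by charge the IAO charge, at B3LYP-D3(BJ)/def2-SVP. The computed structure has H5-C8 with a bond order of 0.10 at the transition state and B5-H5 with a bond order of 0.80. Beside these two stand C8-O9 with a bond order of 1.52 and B5-O9 with a bond order of 0.40.

Charges are worth a look atom by atom, each beside its starting value. Boron comes with 0.08 e on B5 at the reactant end of the path and 0.17 e on B5 at the transition state. The migrating hydrogen comes with -0.07 e on H5 at the reactant end of the path and -0.02 e on H5 at the transition state. The receiving carbon comes with 0.29 e on C8 at the reactant end of the path and 0.31 e on C8 at the transition state.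

How far have the two bonds come? H5-C8 stands at 10% of its change in bond order, and B5-H5 stands at 16% of its change in bond order. On average the two forming and breaking bonds stand at 13% of their change in bond order. The blind forecast that the transition state would be early holds: this is an early transition state.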